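Note to self on the azide plus alkyne series, with the methoxymethyl member as drawn: `COC[N:1]=[N+:9]=[N-:3].COC(=O)C[C:6]#[CH:8]>>COC[n:1]1[n:9][n:3][cH:8][c:6]1CC(=O)OC`.

Two bonds have to be made, N1-C6 and N3-C8, and nothing is drawn as breaking outright. The chain N1, N9, N3 stays connected, its two ends reach across to the two carbons of the triple bond, and a ring of five atoms comes out: N1, N9, N3, C8, C6. C6-C8 starts as the triple bond of `[CH:8]#[C:6]CC(=O)OC`, N9-N3 starts as a double bond of `COC[N:1]=[N+:9]=[N-:3]`, and both end up as ring bonds in `COC[n:1]1[n:9][n:3][cH:8][c:6]1CC(=O)OC`. In the alkyne, C8 carries the hydrogen and C6 carries the methylene that leads to the methyl ester. The drawn product therefore has the ester arm on C6, right next to N1, and the hydrogen on C8, next to N3.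

All seven members share this alkyne and these labels. What varies is the group on N1, so the change sits directly on an atom of a new bond. N3, at the other end of the chain, carries no substituent in any member.

Sorting by the drawings gives three kinds. Methyl, ethyl and isopropyl (`C[N:1]=[N+:9]=[N-:3]`, `CC[N:1]=[N+:9]=[N-:3]`, `CC(C)[N:1]=[N+:9]=[N-:3]`) hold only carbon and hydrogen joined by single bonds, and they differ in how many further carbons are bonded to the carbon on N1: none, one, two. Methoxymethyl, cyanomethyl and allyl (`N#CC[N:1]=[N+:9]=[N-:3]` and `C=CC[N:1]=[N+:9]=[N-:3]` beside the azide above) all put a methylene on N1, and behind it stands an ether oxygen, a cyano group or a carbon-carbon double bond. Vinyl (`C=C[N:1]=[N+:9]=[N-:3]`) is a kind of its own: the double bond starts at the carbon bonded to N1, with no methylene in between. The products keep the arrangement seen above, as in `COC(=O)C[c:6]1[cH:8][n:3][n:9][n:1]1CC#N` and `C=C[n:1]1[n:9][n:3][cH:8][c:6]1CC(=O)OC`: the group on N1 and the ester arm on C6 are neighbours on the ring.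

Open questions for these notes. How high is the barrier for each member, and how wide is the spread? Does the reaction energy move along with it from member to member? What do the two new bonds look like at the saddle point?

Barriers, then. Energies are given in electronic energy at ωB97M-V/def2-TZVP//B3LYP-D3(BJ)/def2-SVP in the gas phase and a barrier is counted from the separated molecules, unless something else is named. Starting with the member drawn at the top, the barrier in electronic energy above the separated molecules at ωB97M-V/def2-TZVP//B3LYP-D3(BJ)/def2-SVP in the gas phase for the methoxymethyl member, 17.1 kcal/mol, and that for the isopropyl member, 17.5 kcal/mol, are about the same. Methyl and vinyl make the next pair: the barrier in electronic energy above the separated molecules at ωB97M-V/def2-TZVP//B3LYP-D3(BJ)/def2-SVP in the gas phase for the methyl member, 17.7 kcal/mol, and that for the vinyl member, 18.3 kcal/mol, are about the same. Ethyl and cyanomethyl come after them, and the barrier in electronic energy above the separated molecules at ωB97M-V/def2-TZVP//B3LYP-D3(BJ)/def2-SVP in the gas phase for the cyanomethyl member, 15.7 kcal/mol, is lower than that for the ethyl member, 17.4 kcal/mol. Allyl is left over, with a barrier for the allyl member of 16.5 kcal/mol in electronic energy above the separated molecules at ωB97M-V/def2-TZVP//B3LYP-D3(BJ)/def2-SVP in the gas phase. Over all seven, the calculation spans a range of 2.6 kcal/mol between the lowest and the highest value of the barrier in electronic energy above the separated molecules at ωB97M-V/def2-TZVP//B3LYP-D3(BJ)/def2-SVP in the gas phase in the series.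

Next quantity: the reaction energy, going through the three kinds in turn. Among the saturated groups, methyl has a reaction energy for the methyl member of -77.4 kcal/mol in electronic energy between the separate, relaxed molecules of the two sides at ωB97M-V/def2-TZVP//B3LYP-D3(BJ)/def2-SVP in the gas phase. With ethyl on N1 comes a reaction energy for the ethyl member of -77.1 kcal/mol in electronic energy between the separate, relaxed molecules of the two sides at ωB97M-V/def2-TZVP//B3LYP-D3(BJ)/def2-SVP in the gas phase. Isopropyl on N1 carries a reaction energy for the isopropyl member of -77.1 kcal/mol in electronic energy between the separate, relaxed molecules of the two sides at ωB97M-V/def2-TZVP//B3LYP-D3(BJ)/def2-SVP in the gas phase. Turning to the groups with a methylene and something behind it, the methoxymethyl azide gives a reaction energy for the methoxymethyl member of -77.4 kcal/mol in electronic energy between the separate, relaxed molecules of the two sides at ωB97M-V/def2-TZVP//B3LYP-D3(BJ)/def2-SVP in the gas phase. The cyano case comes out with a reaction energy for the cyanomethyl member of -78.2 kcal/mol in electronic energy between the separate, relaxed molecules of the two sides at ωB97M-V/def2-TZVP//B3LYP-D3(BJ)/def2-SVP in the gas phase. Allyl stands at a reaction energy for the allyl member of -77.7 kcal/mol in electronic energy between the separate, relaxed molecules of the two sides at ωB97M-V/def2-TZVP//B3LYP-D3(BJ)/def2-SVP in the gas phase. The third kind, with the double bond directly on N1, has a reaction energy for the vinyl member of -73.2 kcal/mol in electronic energy between the separate, relaxed molecules of the two sides at ωB97M-V/def2-TZVP//B3LYP-D3(BJ)/def2-SVP in the gas phase.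

Now the saddle point itself. How do N1-C6 and N3-C8 compare as lengths in each member? The three saturated groups give 2.23 Å for N1-C6 and 2.12 Å for N3-C8 at the transition state of the methyl member, 2.22 Å for N1-C6 and 2.13 Å for N3-C8 at the transition state of the ethyl member and 2.21 Å for N1-C6 and 2.13 Å for N3-C8 at the transition state of the isopropyl member. Two of the methylene members go side by side: N1-C6 at the transition state of the methoxymethyl member, 2.22 Å, is longer than N3-C8, 2.11 Å, and N1-C6 at the transition state of the allyl member, 2.24 Å, is longer than N3-C8, 2.11 Å. The cyano member has its own pair, where N3-C8 at the transition state of the cyanomethyl member, 2.12 Å, is shorter than N1-C6, 2.25 Å. For the azide with the double bond on N1, N1-C6 at the transition state of the vinyl member, 2.25 Å, is longer than N3-C8, 2.09 Å.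

A length is one view and bond order is another. The bond orders are of Wiberg's kind, in the IAO basis, at B3LYP-D3(BJ)/def2-SVP. Where on the way from the separated molecules to the ring does the saddle point stand? The transition state is early in all seven members. And how do the two new bonds stand relative to each other, member by member? N3-C8 and N1-C6 are about equally far along at the transition state of the methyl member, and N3-C8 and N1-C6 are about equally far along at the transition state of the ethyl member. Moving on, at the transition state of the isopropyl member, N3-C8 and N1-C6 are about equally far along, and at the transition state of the methoxymethyl member, N3-C8 and N1-C6 are about equally far along. The double bond one methylene away from N1 comes next: at the transition state of the allyl member, N3-C8 and N1-C6 are about equally far along. The two remaining members get their percentages written down. N1-C6 has covered 20% of the way to its product bond order at the transition state of the cyanomethyl member, and N3-C8 has covered 24% of the way to its product bond order. N1-C6 has covered 20% of the way to its product bond order at the transition state of the vinyl member, and N3-C8 has covered 25% of the way to its product bond order.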